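As drawn in `C[CH2:4]O[CH:2](C)[O:8]O>>C[CH:4]1O[CH:2]1C.O[OH:8]`, the two reacting carbons flank one ether oxygen, and each carries a methyl group. What changes in this step is this: a carbon-carbon bond forms, a hydrogen-oxygen bond forms, a carbon-hydrogen bond breaks and a carbon-oxygen bond breaks; the class of this step holds steps that start from one molecule, taken from two public data sets and computed anew, that share one pattern of such changes with it. Of a structure only the changing bonds, and which of them have an atom in common, decide on membership; 10 non-hydrogen atoms is the largest member's size.

The single reactant `C[CH2:4]O[CH:2](C)[O:8]O` is an ether with an ethyl group on one side of its oxygen and a hydroperoxyethyl group on the other. C4 is the methylene carbon of the ethyl group: it bears the ether oxygen, a methyl group and two hydrogens, of which H4 is one. C2 bears the ether oxygen, a methyl group, one hydrogen and the hydroperoxy group, which is attached through O8. The outer oxygen of that group carries a hydrogen of its own. C4-H4 breaks, and O8-H4 forms on the oxygen bound to C2. C2-O8 breaks, and C2-C4 forms between the two carbons flanking the ether oxygen. At the saddle point the reacting atoms C2, C4, H4 and O8 form a ring of four atoms. New in the product `C[CH:4]1O[CH:2]1C` is a three-membered ring of C2, C4 and the ether oxygen, in which each carbon bears a methyl group and one hydrogen. The second product, `O[OH:8]`, is hydrogen peroxide, in which O8 bears the former H4.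

In this class one molecule passes through the saddle point; its barriers here are measured from the minimum at the reactant end of the path, at B3LYP-D3(BJ)/def2-SVP, on that level's own geometries and harmonic frequencies, the gas ideal at 1 atm, 298.15 K. From electronic to Gibbs free energy a barrier adds three changes: zero-point energy, thermal enthalpy, and entropy times minus the temperature. A correction of -6.2 kcal/mol leads from this step's barrier of 87.5 kcal/mol in electronic energy to 81.3 kcal/mol in free energy. Taken alone the entropy term amounts to -0.3 kcal/mol; with one molecule, translation is kept and rotation nearly so, and what changes is vibration. Among 34 steps of this class the correction runs from -6.7 kcal/mol to -3.3 kcal/mol in four cases of five, with -4.8 kcal/mol as its median; the step told here lies inside that range. For a further step of the class: its electronic barrier less 4.8 kcal/mol, margin 1.9 kcal/mol: enough in at least four of five counted steps. Here: 87.5 kcal/mol less 4.8 kcal/mol leaves 82.7 kcal/mol, against 81.3 kcal/mol computed: 1.4 kcal/mol apart, inside the margin.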